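The isobutyl member: `CC(C)C/[CH:8]=[CH:1]/[CH2:5][SiH:6](C)C>>CC(C)C[C@H:8]([CH:1]=[CH2:5])[SiH:6](C)C`. The tert-butyl member: `CC(C)(C)/[CH:8]=[CH:1]/[CH2:5][SiH:6](C)C>>CC(C)(C)[C@H:8]([SiH:6](C)C)[CH:1]=[CH2:5]`. The two reactions shown share their class: either one, taken from left to right as drawn, is a 1,3-silyl shift of an allylsilane.

One group separates the two reactions: the substituent on C8, isobutyl in the isobutyl member and tert-butyl in the tert-butyl member. In the isobutyl member, C8 carries a methylene carbon, and that carbon carries a branch point with two methyl groups. In the tert-butyl member, C8 carries a carbon with three methyl groups.

Left-hand side of both: a chain of C8, C1 and C5, with the double bond between C8 and C1 and the dimethylsilyl group on the methylene carbon C5. Right-hand side of both: the dimethylsilyl group stands on C8, and C1 and C5 form a vinyl group on C8. The bond changes are the same for both members: Si6-C8 is the new bond, Si6-C5 is lost, C5-C1 rises to a double bond, and C1-C8 drops to a single bond.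

The changed group sits directly on C8 on both sides, so it stands on an atom whose bonds change. On the left, C1 and C5 lie between the group and Si6. On the right, the group and Si6 share C8.

Neither the kind of energy nor the medium changes: each number is an electronic reaction energy in the gas phase; reaction energies are ranked with their signs, the more negative being the lower, and not ranked at 1.0 kcal/mol or less apart; both reaction energies are defined alike: the difference between the reactant and the product, each at its lowest located minimum, with the left-hand side subtracted; the structures of reactants and products were optimised once, at B3LYP-D3(BJ)/def2-SVP, and both levels use them. The isobutyl member has a reaction energy of 3.2 kcal/mol at B3LYP-D3(BJ)/def2-SVP, the tert-butyl member one of 4.2 kcal/mol; the two differ by 1.0 kcal/mol: too close to call. At ωB97M-V/def2-TZVP the reaction energy of the isobutyl member is 2.6 kcal/mol and that of the tert-butyl member 4.0 kcal/mol; the difference comes to 1.4 kcal/mol, and the lower value belongs to the isobutyl member. The difference, the tert-butyl member's reaction energy less the isobutyl member's, is what a formal exchange would cost or give: the tert-butyl member's reaction forwards together with the isobutyl member's backwards. From B3LYP-D3(BJ)/def2-SVP to ωB97M-V/def2-TZVP, -0.6 kcal/mol is the shift of the isobutyl member's reaction energy and -0.2 kcal/mol that of the tert-butyl member's; the difference between the two changes by 0.4 kcal/mol, from +1.0 kcal/mol to +1.4 kcal/mol. For this class the count runs over 245 pairs, which draw on 186 reactions: 0.6 kcal/mol is the median size of a difference's change, 0.8 kcal/mol that of a reaction energy's shift; in eight pairs out of ten the change is 1.6 kcal/mol or less; a lower member is named at B3LYP-D3(BJ)/def2-SVP in 137 pairs; at ωB97M-V/def2-TZVP that member stays lower in 94, gives way in none, and the call is too close in 43; this pair is one of the pairs counted for the class. In the case of one more pair from this class, no correction is applied: the difference at B3LYP-D3(BJ)/def2-SVP is taken over at ωB97M-V/def2-TZVP, and eight times out of ten that misses by 1.6 kcal/mol or less; the ranking is kept in 94 of 137 ranked pairs; a difference changes by 0.6 kcal/mol in the median, a reaction energy on its own shifts by 0.8 kcal/mol: more, though not twice as much; what is measured is the change of level, not the error of either level. This pair: a change of 0.4 kcal/mol in the difference, within the 1.6 kcal/mol that covers eight pairs in ten; the call is too close at B3LYP-D3(BJ)/def2-SVP; at ωB97M-V/def2-TZVP the lower reaction energy belongs to the isobutyl member.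

How often such an estimate holds was counted on some computed cases of the class; for further cases it may hold less often.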